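Look at what sits on the reacting atoms in `Clc1ccccc1[S@:2]([S:9][CH3:4])=[O:6]>>[CH2:4]=[S:9].Clc1ccccc1[S:2][OH:6]`: a chlorophenyl ring on S2, with its chlorine on the ring carbon next to the one bearing S2; an oxygen, O6, also on S2; and a methyl group on S9, whose carbon is C4 and one of whose three hydrogens is H4. As drawn, from left to right, this step is a syn elimination of a thiosulfinate over five centres, giving a thiocarbonyl compound and a sulfenic acid. The left side is one molecule, `[CH3:4][S:9][S@:2](=[O:6])c1ccccc1Cl`, with S2 and S9 bonded directly to each other and S2 drawn with a fixed configuration. The right side has two molecules. One is `[CH2:4]=[S:9]`, thioformaldehyde, with C4 and S9 as its two heavy atoms. The other is `Clc1ccccc1[S:2][OH:6]`, the chlorophenyl sulfenic acid, in which O6 carries the former H4 and S2 has lost its configuration mark. One bond is new on the product side: H4-O6 forms. Two bonds are gone: H4-C4 breaks, and S9-S2 breaks. C4-S9, a single bond on the left, rises to a double bond. S2-O6, drawn double on the left, drops to a single bond. Formal charges appear on none of the three species as drawn. Everything here is at B3LYP-D3(BJ)/def2-SVP in the gas phase, the geometries and harmonic frequencies too; in this class one molecule becomes two; the two reaction energies told here are taken between the separate, relaxed molecules of the two sides, as the product side's energy less the reactant side's. This step's reaction energy is 19.9 kcal/mol in electronic energy and 17.4 kcal/mol with zero-point energy: a correction of -2.5 kcal/mol. The correction is a change in zero-point energy, the energy that every vibration keeps even at absolute zero: two molecules made from one have fewer vibrations together than the one had. Class aside, over 8,144 computed steps in which one molecule becomes two, none larger than 24 non-hydrogen atoms, the correction has a median of -3.8 kcal/mol, and four in five lie between -5.0 kcal/mol and -2.4 kcal/mol; for a step whose class is not counted, that gives: electronic reaction energy less 3.8 kcal/mol, margin 1.4 kcal/mol. Counting this class alone, 83 steps give a median correction of -2.5 kcal/mol, four in five between -2.8 kcal/mol and -2.0 kcal/mol; this step's own correction lies inside that range. The class's rule gives a further step's reaction energy with zero-point energy as its electronic reaction energy less 2.5 kcal/mol, give or take 0.5 kcal/mol (how far that range reaches from its median); the margins told here describe the correction's spread, not the reaction energy's accuracy. This step by the coarser rule: 16.1 kcal/mol, against 17.4 kcal/mol from the calculation, a gap of 1.3 kcal/mol, inside that rule's margin of 1.4 kcal/mol. The class's rule on this step: 19.9 kcal/mol less 2.5 kcal/mol gives 17.4 kcal/mol, which is the computed value to the tenth; the nearer estimate is the class's.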